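Two bonds have to be made in `CC[N+:7](=[CH2:4])[O-:3].CN(C)C(=O)[C:8]#[N:1]>>CC[N:7]1[CH2:4][N:1]=[C:8](C(=O)N(C)C)[O:3]1`: C4-N1 forms and O3-C8 forms, while two multiple bonds each give up one bond, C4-N7 dropping to a single bond and N1-C8 going from triple to double. The first molecule is a nitrone: the methylene carbon C4 is double-bonded to N7, and N7, with a formal positive charge, carries the single-bonded oxygen O3, with a formal negative charge. An ethyl group on N7 is the one substituent of this unit; C4 bears two hydrogens, and O3 bears nothing further. The second molecule is an amide that carries a cyano group: C8 is triple-bonded to the terminal atom N1 and stands directly on the carbonyl carbon of a dimethylamide group. N1 has no substituent. The product contains a new five-membered ring made of two carbons, two nitrogens and one oxygen, and it carries no formal charges. In that ring, C4 links N7 to N1, and O3 links N7 to C8, which keeps the carbonyl carbon as its substituent.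

This reaction's class has a card (a summary in numbers, counted over reactions of one class), which rests on 32 reactions of our own computing; each is, as drawn, a 1,3-dipolar cycloaddition of a nitrone to a nitrile; without exception they pair a nitrone with a cyanoformate ester, a carbamoyl cyanide, a sulfonyl cyanide or an N,N-disubstituted cyanamide. The level is ωB97M-V/def2-TZVP//B3LYP-D3(BJ)/def2-SVP in the gas phase, the energies are electronic, and a barrier counts from the separated molecules. On the card the middle eight tenths of the barriers run from 3.2 kcal/mol to 12.9 kcal/mol, around a median of 7.8 kcal/mol. On its own members, one left out at a time, the card's estimate errs by 3.6 kcal/mol on the mean and stays within two kcal/mol for 19% of them. The other members' median gives this reaction 7.4 kcal/mol. The calculation on this reaction itself puts the barrier at 9.4 kcal/mol. Held against the range that eight in ten of the card's barriers fill, this barrier lies inside it. The estimate came out 2.0 kcal/mol too low, a miss smaller than the card's mean error of 3.6 kcal/mol. At the saddle point, eight of ten of the card's reactions show C4-N1 at 1.98 Å to 2.14 Å; estimate 2.07 Å, calculation 1.97 Å; eight of ten of the card's reactions show O3-C8 at 1.76 Å to 1.98 Å; estimate 1.82 Å, calculation 1.90 Å.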